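`C1CC([NH2+:3][BH3-:4])C1.C[C:9](C(F)(F)F)=[O:5]`

N3 bears a cyclobutyl group and two hydrogens, B4 bears three hydrogens, and C9 bears a methyl group and a trifluoromethyl group and is double-bonded to O5. The reaction as drawn is `C1CC([NH2+:3][BH3-:4])C1.C[C:9](C(F)(F)F)=[O:5]>>C1CC([NH:3][BH2:4])C1.C[C@H:9](C(F)(F)F)[OH:5]`. As drawn, from left to right, this step is a transfer of two hydrogens from an amine borane to a carbonyl group. The cyclobutyl group is a ring of four carbons. The amine borane `[BH3-:4][NH2+:3]C1CCC1` is drawn with a formal positive charge on N3 and a formal negative charge on B4. Its partner `C[C:9](=[O:5])C(F)(F)F` is a ketone, neutral as drawn, with C9 as the carbonyl carbon and O5 as the carbonyl oxygen. Of the two hydrogens on N3, the one that moves is called H3; of the three on B4, the one that moves is called H4. On the product side stand `[BH2:4][NH:3]C1CCC1`, a neutral molecule with no formal charge on N3 or B4, and the alcohol `C[C@@H:9]([OH:5])C(F)(F)F`. Two bonds are new there: H3-O5 completes the hydroxyl group, and H4-C9 puts a hydrogen on the former carbonyl carbon. Two bonds are gone: H3-N3 breaks and B4-H4 breaks. C9-O5 drops to a single bond. C9 is a stereocentre in the alcohol, which is drawn as one mirror form. The class is one in which two molecules become two others; a reaction energy here is the product side's energy less the reactant side's, taken between the separate, relaxed molecules of the two sides; everything here is at B3LYP-D3(BJ)/def2-SVP in the gas phase, the geometries and harmonic frequencies too; each species counts as an ideal gas at 1 atm, 298.15 K. The electronic reaction energy of this step, -26.4 kcal/mol, becomes -23.9 kcal/mol in free energy: the correction amounts to +2.5 kcal/mol. By itself the entropy term is +1.1 kcal/mol: no molecule is gained or lost, so little free motion is traded for vibration or back; zero-point energy and thermal enthalpy make up the other +1.4 kcal/mol of the correction. Across all classes, over 2,071 computed steps in which two molecules become two others (none larger than 23 non-hydrogen atoms), the middle one of the corrections is +1.9 kcal/mol; four in five stay between +0.1 kcal/mol and +3.7 kcal/mol; so a step of no known class is estimated by its electronic reaction energy plus 1.9 kcal/mol, with 1.8 kcal/mol as the margin. A step run backwards has the opposite correction, though, so that estimate holds only for steps like those counted. In this class by itself 296 steps are counted: a median correction of +2.2 kcal/mol, with four in five from +1.1 kcal/mol to +2.9 kcal/mol; this step lies inside that range. Knowing the class sharpens the estimate: add 2.2 kcal/mol to the electronic reaction energy of a further step to reach the one in free energy, margin 1.1 kcal/mol (how far that range reaches from its median); it is the correction's spread that the margin measures: how accurate the reaction energy is at this level is another matter. The coarser rule, worked on this step, gives -24.5 kcal/mol where the calculation has -23.9 kcal/mol: 0.6 kcal/mol apart, inside the coarser rule's margin of 1.8 kcal/mol. With the class known, -26.4 kcal/mol plus 2.2 kcal/mol comes to -24.2 kcal/mol, which leaves 0.3 kcal/mol to the computed -23.9 kcal/mol, inside the class's margin of 1.1 kcal/mol; of the two the class's rule lands nearer.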